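In `C[C:9]#[N+:4][CH2-:2].CCS[CH:8]=[CH2:6]>>CCS[C@@H:8]1[CH2:2][N:4]=[C:9](C)[CH2:6]1`, which bonds have to be made and broken, and how far does the barrier of this step depend on the way it is calculated?

Two bonds have to be made, C9-C6 and C2-C8, and none has to break; C6-C8 drops to a single bond. The step drawn here, read from left to right, is a 1,3-dipolar cycloaddition of a nitrile ylide to an alkene.

Take the nitrile ylide. C2 is a methylene end with the formal negative charge, and a single bond joins it to N4, which has the formal positive charge. N4 is drawn with a triple bond to C9, and C9 bears a methyl group. C2-N4 is drawn as a single bond on both sides of the arrow.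

Now the alkene. Its double bond lies between C8 and C6. C6 is the methylene end, with two hydrogens. C8 bears one hydrogen and a sulfur atom, and that sulfur carries an ethyl group.

The pairing of the ends is fixed by the drawing: the methylene end of the ylide, C2, is joined to the sulfur-bearing carbon C8, and the methyl-bearing carbon C9 is joined to the methylene end of the alkene, C6.

The product is a neutral five-membered ring made of C8, C2, N4, C9 and C6, with neither formal charge left. In it, N4 has a double bond to C9, and C8 is drawn as a stereocentre of one configuration, with its hydrogen and its ethyl-bearing sulfur.

On geometries from B3LYP-D3(BJ)/def2-SVP throughout: electronic energies in the gas phase, with barriers from the separated molecules. 8.8 kcal/mol at B3LYP/def2-SVP, 2.1 kcal/mol at B3LYP-D3(BJ)/def2-SVP: this step's barrier moves by -6.7 kcal/mol between the two. The 104 steps of its class computed alike show -7.1 kcal/mol in the median for that change, eight of ten between -8.1 kcal/mol and -6.3 kcal/mol: this step lies inside that span. Add the class's median to a barrier at B3LYP/def2-SVP: in eight of ten or more of these steps the sum lay within 1.0 kcal/mol of the barrier at B3LYP-D3(BJ)/def2-SVP; on a next step of the class allow for as much. For this step the sum is 1.7 kcal/mol and the barrier at B3LYP-D3(BJ)/def2-SVP 2.1 kcal/mol: 0.4 kcal/mol apart, within the allowance; taken as it is, the barrier at B3LYP/def2-SVP misses that at B3LYP-D3(BJ)/def2-SVP by 6.7 kcal/mol; this step is itself among the 104 steps counted.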